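On the alkyne `CC(C)[C:7]#[CH:4]`, C7 carries an isopropyl group and the terminal carbon C4 carries one hydrogen; a triple bond joins the two. In the other reactant, `Cl[B:5](Cl)[Cl:3]`, boron B5 carries three chlorine atoms, one of them labelled Cl3. Written out, the step is `CC(C)[C:7]#[CH:4].Cl[B:5](Cl)[Cl:3]>>CC(C)/[C:7](=[CH:4]/[Cl:3])[B:5](Cl)Cl`. The step drawn here, read from left to right, is a haloboration of an alkyne, boron and the halogen adding to one side over four centres. Three drawn changes to keep straight: C7-B5 forms, C4-Cl3 forms, and B5-Cl3 breaks. The product is an alkene with C7-C4 drawn as a double bond. C7 now bears boron beside its isopropyl group, B5 keeps two chlorines, and C4 bears Cl3 beside its hydrogen. As drawn, B5 and Cl3 stand cis across that double bond. Counted from the separated molecules: electronic energies, gas phase, geometries from B3LYP-D3(BJ)/def2-SVP throughout. 19.6 kcal/mol at M06-2X/def2-TZVP, 17.2 kcal/mol at ωB97M-V/def2-TZVP: this step's barrier moves by -2.4 kcal/mol between the two. The 53 steps of its class computed alike show -2.4 kcal/mol in the median for that change, eight of ten between -3.1 kcal/mol and -1.9 kcal/mol: this step lies inside that span. The barrier at ωB97M-V/def2-TZVP of a next step computed alike is estimated by its barrier at M06-2X/def2-TZVP with the class's median added, give or take 0.7 kcal/mol: the sum lay that near in eight of ten or more of the steps counted. With nothing added this step's barriers at M06-2X/def2-TZVP and at ωB97M-V/def2-TZVP lie 2.4 kcal/mol apart; adding the median gives 17.2 kcal/mol and leaves 0.0 kcal/mol: within the allowance. This step belongs to the 53 steps counted.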